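`Cl[C:6]([CH:5]=[C:4]=[O:3])=[O:2].C[CH:8]=[O:9]>>C[C@H:8]1[O:2][C:6](Cl)=[CH:5][C:4](=[O:3])[O:9]1`

`c1ccc(O[C:6]([CH:5]=[C:4]=[O:3])=[O:2])cc1.C[CH:8]=[O:9]>>C[C@@H:8]1[O:2][C:6](Oc2ccccc2)=[CH:5][C:4](=[O:3])[O:9]1`

Taken from left to right as drawn, the one reaction is a [4+2] cycloaddition of an alpha-oxoketene with a carbonyl compound to a 1,3-dioxin-4-one and so is the other.

The chloro member and the phenoxy member start from the same aldehyde, acetaldehyde, and from the same chain of atoms in the alpha-oxoketene. On the left-hand side of each reaction stand two separate molecules. One is the alpha-oxoketene, in which C6 carries O2 and is joined to C5, and C5 carries one hydrogen and is joined to the ketene carbon C4, which carries O3. The other is acetaldehyde, with its carbonyl carbon C8 and carbonyl oxygen O9. On the right-hand side of each reaction stands one molecule with a six-membered ring. That ring runs O2, C6, C5, C4, O9, C8 and closes back to O2.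

The right-hand side has two bonds that the left-hand side has not: O2-C8 forms and C4-O9 forms. No pair of atoms bonded on the left stands apart on the right. O2-C6 drops to a single bond, C5-C4 drops to a single bond and C8-O9 drops to a single bond, while C6-C5 rises to a double bond.

The one group that is changed sits on C6: a chlorine atom in the chloro member, a phenoxy group, bonded through its oxygen, in the phenoxy member. C6 is itself an atom whose bonds change. On the left-hand side the group stands on C6 next to the carbonyl oxygen O2, and on the right-hand side it stands on the same atom, now a ring atom between O2 and C5. The benzene ring of the phenoxy group lies further off, beyond its oxygen.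

Which member has the lower, that is the more negative, reaction energy is said only for differences above 1.0 kcal/mol; neither the kind of energy nor the medium changes: each number is an electronic reaction energy in the gas phase; a reaction energy is, for both members, the difference between the separate, relaxed molecules of the two sides, left-hand side subtracted from right-hand side; the structures of reactants and products were optimised once, at B3LYP-D3(BJ)/def2-SVP, and both levels use them.

At B3LYP-D3(BJ)/def2-SVP the chloro member shows a reaction energy of -22.5 kcal/mol, the phenoxy member one of -22.0 kcal/mol; neither is named as the lower, since 0.5 kcal/mol is too close to call.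

The chloro member's reaction energy at ωB97M-V/def2-TZVP amounts to -23.2 kcal/mol, the phenoxy member's to -21.1 kcal/mol: the chloro member is lower in reaction energy by 2.1 kcal/mol.

Subtracting the chloro member's reaction energy from the phenoxy member's gives the energy of a formal exchange: the phenoxy member's reaction forwards, the chloro member's backwards.

Between B3LYP-D3(BJ)/def2-SVP and ωB97M-V/def2-TZVP the shifts in reaction energy are -0.7 kcal/mol for the chloro member, +0.9 kcal/mol for the phenoxy member; that takes the difference from +0.5 kcal/mol to +2.1 kcal/mol: a change of 1.6 kcal/mol.

For 824 pairs from 468 reactions of the class, by size, reaction energies shift by 1.3 kcal/mol in the median and differences change by 0.6 kcal/mol; eight in ten differences change by no more than 1.4 kcal/mol; a lower member can be named at B3LYP-D3(BJ)/def2-SVP in 551 pairs: at ωB97M-V/def2-TZVP the same member is lower in 472, the other in 1, and the call is too close in 78; this pair was itself counted.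

If a further pair from the class is to be judged, take the difference as it stands at B3LYP-D3(BJ)/def2-SVP and use that value at ωB97M-V/def2-TZVP: eight pairs out of ten stay within 1.4 kcal/mol; in 472 of the 551 ranked pairs the lower member stays the same; for a single reaction energy the median shift is 1.3 kcal/mol, two times the difference's 0.6 kcal/mol or more; the accuracy of either level is not what these counts test.

The rule, applied to this pair, misses by 1.6 kcal/mol, outside the 1.4 kcal/mol allowed; no ranking can be given at B3LYP-D3(BJ)/def2-SVP; at ωB97M-V/def2-TZVP the chloro member is the lower.

How often such an estimate holds was counted on some computed cases of the class; for further cases it may hold less often.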